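Count the bonds that have to be made and broken in `CC(=O)Oc1cn[c:8]([N:5]=[N+:7]=[N-:2])[n:1]c1>>CC(=O)Oc1cn[c:8]2[n:5][n:7][n:2][n:1]2c1`. One new bond forms, N1-N2, between the end nitrogen of the azide chain and the ring nitrogen next to the carbon that carries that chain. Nothing has to be broken as the structures are drawn: C8-N5 and N7-N2 join the same atoms on both sides. Closing N1-N2 makes a ring through C8, N5, N7, N2 and N1. On the right-hand side, the product has a five-membered ring fused to the six-membered ring of the starting molecule. The ester group is carried through unchanged, and none of its atoms is among the labelled ones. Nothing is lost and nothing is added: one molecule goes in, one comes out, with the same atoms.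

As drawn, from left to right, this step is an azide-tetrazole ring closure.

When I read a barrier for this step, I read a barrier at some level, and I want to know how much hangs on that choice. The saddle point and the minima on both sides were optimised at B3LYP-D3(BJ)/def2-SVP, and every other level here is a single-point energy on those same structures. What follows is electronic energy at B3LYP-D3(BJ)/def2-SVP in the gas phase wherever nothing else is named, with each barrier counted from the reactant at its lowest located minimum. How far do the numbers for this one saddle point differ from level to level? And what happens to the energy between the two sides of the step?

The other levels go in the order their names suggest, one functional after another, one basis set after another. Start with the shifts. Going from B3LYP-D3(BJ)/def2-SVP to B3LYP/def2-SVP//B3LYP-D3(BJ)/def2-SVP, in electronic energy in the gas phase, moves the barrier, counted from the reactant at its lowest located minimum, by 0.6 kcal/mol, which counts as about the same. The next entry brings a new functional and a new basis set at once. Going from B3LYP-D3(BJ)/def2-SVP to ωB97X-D/6-311+G(d,p)//B3LYP-D3(BJ)/def2-SVP, in electronic energy in the gas phase, moves the barrier, counted from the reactant at its lowest located minimum, by 0.3 kcal/mol, which counts as about the same.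

Now the heights themselves, in the same order, beginning from the level of the geometry. That level has a barrier in electronic energy above the reactant at its lowest located minimum at B3LYP-D3(BJ)/def2-SVP in the gas phase that comes to 24.8 kcal/mol. On the same structures, the calculation next has a barrier in electronic energy above the reactant at its lowest located minimum at B3LYP/def2-SVP//B3LYP-D3(BJ)/def2-SVP in the gas phase that comes to 25.4 kcal/mol. The entry after it is a barrier in electronic energy above the reactant at its lowest located minimum at ωB97X-D/6-311+G(d,p)//B3LYP-D3(BJ)/def2-SVP in the gas phase that comes to 25.1 kcal/mol. Last in the order stands a barrier in electronic energy above the reactant at its lowest located minimum at ωB97X-D/def2-TZVP//B3LYP-D3(BJ)/def2-SVP in the gas phase that comes to 25.9 kcal/mol.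

Now the reaction energies, again level by level. The level of the geometry comes with a 5.8 kcal/mol reaction energy in electronic energy between the separate, relaxed molecules of the two sides at B3LYP-D3(BJ)/def2-SVP in the gas phase. The next entry carries a 6.6 kcal/mol reaction energy in electronic energy between the separate, relaxed molecules of the two sides at B3LYP/def2-SVP//B3LYP-D3(BJ)/def2-SVP in the gas phase. After it stands a 1.8 kcal/mol reaction energy in electronic energy between the separate, relaxed molecules of the two sides at ωB97X-D/6-311+G(d,p)//B3LYP-D3(BJ)/def2-SVP in the gas phase. The order closes with a 1.8 kcal/mol reaction energy in electronic energy between the separate, relaxed molecules of the two sides at ωB97X-D/def2-TZVP//B3LYP-D3(BJ)/def2-SVP in the gas phase.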